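`Br[C:8]#[N+:2][O-:4].CC/[CH:6]=[CH:7]/[N+](=O)[O-]`

Two bonds have to be made: C8-C6, which joins the carbon of the bromonitrile oxide to the ethyl-bearing carbon of the alkene, and O4-C7, which joins the oxygen of the bromonitrile oxide to the nitro-bearing carbon of the alkene. No bond of either reactant is broken outright. C8-N2, drawn as a triple bond in the reactant, drops to a double bond, and C6-C7 drops to a single bond. The whole change is written `Br[C:8]#[N+:2][O-:4].CC/[CH:6]=[CH:7]/[N+](=O)[O-]>>CC[C@@H:6]1[C:8](Br)=[N:2][O:4][C@H:7]1[N+](=O)[O-]`.

The first reactant, `Br[C:8]#[N+:2][O-:4]`, is a short chain: bromine sits on C8, C8 is joined to N2, and N2 is joined to O4. N2 carries a formal positive charge and O4 a formal negative charge. The second reactant, `CC/[CH:6]=[CH:7]/[N+](=O)[O-]`, is a nitroalkene. C6 bears an ethyl group and one hydrogen, C7 bears a nitro group and one hydrogen, and these two groups are drawn trans across the alkene. At the transition state the reacting atoms form a ring of five atoms.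

The product, `CC[C@@H:6]1[C:8](Br)=[N:2][O:4][C@H:7]1[N+](=O)[O-]`, contains a ring of five atoms, running C6, C8, N2, O4, C7 and back to C6. Bromine remains on C8, the ethyl group on C6 and the nitro group on C7. The bromine-bearing carbon therefore lies next to the ethyl-bearing carbon, and the nitro-bearing carbon lies next to the ring oxygen. C6 and C7 are stereocentres, and the ethyl and nitro groups are drawn trans across the ring. The bonds within the ethyl and nitro groups and the bond to bromine are unchanged.

This reaction's class has a card, which rests on 40 reactions of our own computing; each is, as drawn, a 1,3-dipolar cycloaddition of a nitrile oxide to an alkene, and has a path that joins its two ends; all of them pair a nitrile oxide with an (E)-1,2-disubstituted alkene, and have 10 to 12 non-hydrogen atoms in all. The level is ωB97M-V/def2-TZVP//B3LYP-D3(BJ)/def2-SVP in the gas phase, the energies are electronic, and a barrier counts from the separated molecules. On the card the middle eight tenths of the barriers run from 8.7 kcal/mol to 15.9 kcal/mol, around a median of 12.3 kcal/mol. With each member left out in turn, the median of the others misses its barrier by 3.2 kcal/mol on the mean and comes within two kcal/mol for 22% of them. For this reaction the estimate, the median of the other members, is 12.8 kcal/mol. The calculation gives a barrier of 10.4 kcal/mol. Against the card's middle eight tenths this barrier lies inside the span. The estimate missed by 2.4 kcal/mol, too high; that is smaller than the card's mean error of 3.2 kcal/mol. At the saddle point, for C8-C6 eight of ten of the card's reactions have 2.09 Å to 2.25 Å, the card estimates 2.19 Å, and the calculation gives 2.18 Å; for O4-C7 eight of ten of the card's reactions have 2.24 Å to 2.38 Å, the card estimates 2.31 Å, and the calculation gives 2.37 Å. By how far its bonds have changed, this is an early transition state.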